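Notes to self on the formyl shift in `O=CNC(O)(O)C=O`. The forecaster reasoned that the formyl carbon would have to travel from one carbon to another across the nitrogen while a proton is passed between two oxygens. To the forecaster, that meant a tight transition state in which the migrating carbon should sit roughly midway between its old and its new partner. It reasoned that a carbon bound partly to two centres at once would overlap poorly across the short nitrogen bridge, and that the barrier should therefore be large. The forecaster thought the aldehyde group would give the migrating carbon only limited help. It expected the proton to be shared between the two oxygens, with the old oxygen-hydrogen bond clearly stretched. The forecaster concluded that the transition state would be central.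

What the drawing alone says. The labelled reaction is `O=[CH:1][C:9](O)(N[CH:3]=[O:6])[OH:2]>>O=[CH:1][CH:3](N[C:9](O)=[O:2])[OH:6]`, and the product is `O=[CH:1][CH:3]([OH:6])N[C:9](=[O:2])O`. C1 is the aldehyde carbon, bound in the reactant to C9. C9 also carries two hydroxyl groups and the nitrogen. C3 is the formamide carbon on the other side of that nitrogen, and O6 is its carbonyl oxygen. C9-C1 breaks and C3-C1 forms. O2-H2 breaks and O6-H2 forms. C9-O2 rises to a double bond, and C3-O6 drops to a single bond. The reacting atoms C1, C9, O2, H2, O6 and C3 make up a ring of six atoms at the transition state.

Geometry of the carbon shift. The reactant minimum has a C9-C1 distance of 1.55 Å at the reactant end of the path. At the saddle point the optimised structure has a C9-C1 distance of 2.21 Å at the transition state and a C3-C1 distance of 2.10 Å. On that new carbon-carbon contact, the forecast of 2.05 Å for C3-C1 is 0.05 Å shorter than the calculated value and counts as a hit.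

Next the proton. The starting point is an O2-H2 distance of 0.99 Å at the reactant end of the path. The saddle point shows an O2-H2 distance of 1.02 Å at the transition state and an O6-H2 distance of 1.63 Å. The forecast of 1.25 Å for O2-H2 is 0.23 Å longer than the calculated value.

How far has each bond come? A convention to remember here: the bond orders are of Wiberg's kind, in the IAO basis and the charges are IAO charges, at B3LYP-D3(BJ)/def2-SVP. For the carbon pair, C9-C1 has made 71% of its change in bond order at the transition state, and C3-C1 has made 37% of its change in bond order. For the proton pair, O2-H2 has made 11% of its change in bond order, and O6-H2 has made 8% of its change in bond order. In the calculation, along the path C9-C1 changes before O2-H2, and along the path O2-H2 and O6-H2 change together. Over the whole set, on average the four forming and breaking bonds stand at 32% of their change in bond order at the transition state. Where that places the saddle point: the blind forecast that the transition state would be central does not hold: this is an early transition state.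

Finally the energies. Convention for these: barriers are counted from the minimum at the reactant end of the path; unless something else is named they are given in electronic energy, in the gas phase, at ωB97M-V/def2-TZVP//B3LYP-D3(BJ)/def2-SVP. The product side comes with a reaction energy in electronic energy between the minima at the two ends of the path at ωB97M-V/def2-TZVP//B3LYP-D3(BJ)/def2-SVP in the gas phase that comes to -10.8 kcal/mol. On the geometry level itself the climb is a 69.1 kcal/mol barrier in electronic energy above the minimum at the reactant end of the path at B3LYP-D3(BJ)/def2-SVP in the gas phase. A second functional gives a 71.0 kcal/mol barrier in electronic energy above the minimum at the reactant end of the path at M06-2X/def2-TZVP//B3LYP-D3(BJ)/def2-SVP in the gas phase. The reference value for these notes is a 70.9 kcal/mol barrier in electronic energy above the minimum at the reactant end of the path at ωB97M-V/def2-TZVP//B3LYP-D3(BJ)/def2-SVP in the gas phase. Height of the barrier, then: the blind forecast of 48.0 kcal/mol for the barrier in electronic energy above the minimum at the reactant end of the path at ωB97M-V/def2-TZVP//B3LYP-D3(BJ)/def2-SVP in the gas phase lies 22.9 kcal/mol under the calculated value.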